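Start with the drawing `C[CH:4]=[O:14].[H]/N=[C:6](/C)[O:2]C>>[H]/N=[C:6](/C)[O:14][CH:4](C)[O:2]C`: call it the first reaction, and take its named atoms one by one. C4 is the carbonyl carbon of the aldehyde `C[CH:4]=[O:14]`, with a methyl group and a hydrogen on it, and O14 is the carbonyl oxygen doubly bonded to it. C6 is the central carbon of the imidate `[H]/N=[C:6](/C)[O:2]C`: it carries a methyl group, a double bond to a nitrogen that bears one hydrogen, and a single bond to O2. O2 is the oxygen between C6 and a methyl group.

Now follow the bonds among these four atoms. Here O2-C4 forms, C6-O14 forms and C6-O2 breaks, while C4-O14 drops to a single bond. The reacting atoms form a ring of four atoms at the transition state: C4, O14, C6 and O2. What is there at the end that was missing at the start? C4 now holds two singly bonded oxygens, O14 and O2, beside its methyl group and its hydrogen, and O14 links C4 to C6. The methoxy group has moved as a unit from C6 to C4. The carbon-nitrogen double bond on C6 stands on both sides of the arrow, with the methyl group on C6 beside it.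

Next comes the drawing `O[CH:5]=[O:3].C=[C:1]=[N:7][CH2:11]N>>C=[C:1](/[N:7]=[CH:11]\N)[CH:5](O)[OH:3]`, the second reaction, and again the named atoms go in turn. C5 is the carbonyl carbon of formic acid `[O:3]=[CH:5]O`, bearing a hydroxyl group and a hydrogen, and O3 is its carbonyl oxygen. The other species, `C=[C:1]=[N:7][CH2:11]N`, is a ketenimine. C1 is the central carbon of its cumulated chain, doubly bonded to a terminal methylene group on one side and to N7 on the other. N7 is the nitrogen, singly bonded onward to C11. C11 is a methylene carbon with an amino group on it, and H11 is one of its two hydrogens.

Read the changes around the atoms. Here C5-C1 forms, O3-H11 forms and C11-H11 breaks. C1-N7 drops to a single bond, C11-N7 rises to a double bond, and C5-O3 drops to a single bond. The reacting atoms form a ring of six atoms at the transition state: C5, C1, N7, C11, H11 and O3. Where does H11 end up? On O3, which makes C5 a carbon with two hydroxyl groups, its own hydrogen and a bond to C1. C1 keeps its double bond to the terminal methylene group, and C11 keeps the amino group and one hydrogen.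

Set the drawings side by side. In each, a carbonyl carbon takes on a new bond, and at the end it holds two singly bonded oxygens and the hydrogen it started with. The new bond to that carbon comes from oxygen in the first reaction and from carbon in the second. The bond that breaks runs from carbon to oxygen in the first reaction and from carbon to hydrogen in the second. The nitrogen stands outside the changing bonds in the first reaction and among them in the second, and the groups on the carbons are of other kinds throughout.

Look now at which atoms the changing bonds join, and you reach the line along which this pair is set: in the second reaction a hydrogen is among the atoms whose bonds form or break, in the first reaction none is; both start from two molecules and end as one; the two are paired because their electronic barriers lie within 5.0 kcal/mol, their heavy atoms within three, they share no molecule and are not of one class.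

Go back to the drawings and find the hydrogens. In the aldehyde and the imidate they sit on the three methyl groups, on C4 and on the imidate nitrogen. In formic acid and the ketenimine they sit on C5 and the hydroxyl oxygen, on the terminal methylene group, on C11 and on the amino nitrogen.

The level is ωB97M-V/def2-TZVP on geometries from B3LYP-D3(BJ)/def2-SVP in the gas phase throughout; each barrier is counted from the separated molecules. Zero-point and thermal terms come from a frequency calculation at B3LYP-D3(BJ)/def2-SVP, at 298.15 K.

The barrier of the first reaction, kind by kind, in kcal/mol: 47.8 (electronic energy), 48.3 (with zero-point energy), 47.7 (enthalpy), 60.8 (free energy, harmonic, 1 atm), 59.0 (free energy, low modes after Grimme, 1 M).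

The barrier of the second reaction, kind by kind, in kcal/mol: 48.6 (electronic energy), 47.2 (with zero-point energy), 46.2 (enthalpy), 60.0 (free energy, harmonic, 1 atm), 58.1 (free energy, low modes after Grimme, 1 M).

From 1 atm to 1 M both free-energy barriers fall by 1.9 kcal/mol at 298.15 K (RT ln 24.46): in each reaction two molecules become one saddle point. The low modes' treatment after Grimme moves the first reaction's barrier by +0.1 and the second's by 0.0 kcal/mol in the last step, apart from the standard state.

In electronic energy and in free energy (low modes after Grimme, 1 M) alike the two barriers lie within 1.0 kcal/mol of each other. Step by step, the first reaction's barrier less the second's changes by +1.9 with zero-point energy, by +0.4 on the way to enthalpy, by -0.7 on the way to free energy and by +0.1 kcal/mol in the last step: together +1.7 kcal/mol, from -0.8 kcal/mol in electronic energy to +0.9 kcal/mol in free energy (low modes after Grimme, 1 M); a plus raises the first reaction's barrier against the second's. Of the four steps zero-point energy moves the gap most; among pairs of this kind (a hydrogen at the changing bonds in one reaction alone; both from two molecules to one) chosen as this one is, computed alike, in which one step leads at all, it is that step in 57 of every 100; the parts of zero-point energy and of the step to free energy have opposite signs. Adding zero-point energy moves the second reaction's barrier by -1.4 and the first reaction's by +0.5 kcal/mol: the second reaction's step is the lower.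

In the second reaction C11-H11, the bond that breaks, sits on the methylene carbon between N7 and the amino group.

As drawn, the first reaction starts with eleven bonds to hydrogen, the second with eight. Above 2,500 cm-1 the first reaction has eleven modes in the two separate molecules and eleven at the saddle point, the second eight and seven; in both the first count equals the number of bonds to hydrogen atoms; in the second reaction one bond to hydrogen breaks, C11-H11, and one such mode is missing at the saddle point; in the first reaction none breaks and none is missing. The modes above 2,500 cm-1 move the first reaction's barrier by +0.1 and the second's by -4.2 kcal/mol: the second reaction's part is the lower; all other modes together move the first's by +0.4 and the second's by +2.8 kcal/mol.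

As in 67 of 100 pairs of this kind, the reaction with a hydrogen among the atoms whose bonds form or break has the lower zero-point step; this share is counted over all pairs of the kind, and asks only which zero-point step is the lower. Stretches of bonds to hydrogen make up the modes above 2,500 cm-1; the second reaction's saddle point has one such stretch fewer than the two separate molecules, that of the bond to hydrogen that breaks, and that stretch's zero-point energy comes off the barrier; all other modes together close again 2.4 kcal/mol of the gap of 4.3 kcal/mol that the modes above 2,500 cm-1 put between the two zero-point steps.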